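`O=[S@@:7]1[CH2:6][CH:5]=[CH:8][C@H:2](C(F)F)[O:4]1`

Notes to self. Start from the ring as drawn: six atoms, S7, C6, C5, C8, C2 and O4. S7 carries the exocyclic oxygen and is bonded to C6 and O4. C2 bears the difluoromethyl group and is bonded to O4 and C8. C5 and C8 share the ring double bond. The reaction as drawn: `O=[S@@:7]1[CH2:6][CH:5]=[CH:8][C@H:2](C(F)F)[O:4]1>>O=[S:7]=[O:4].FC(F)/[CH:2]=[CH:8]\[CH:5]=[CH2:6]`. So C6-S7 and C2-O4 break. C5-C8 drops to a single bond, C6-C5 and C8-C2 each rise to a double bond, and O4-S7 rises to a double bond. The ring thus falls apart into sulfur dioxide and a diene with the difluoromethyl group on its end carbon.

As drawn, from left to right, this step is a retro-hetero-Diels-Alder loss of sulfur dioxide from a sultine to a diene.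

What would one expect from the structures alone? The forecaster reasoned that the difluoromethyl group on C2 would withdraw electrons by induction. It thought this should slightly strengthen C2-O4 and disfavour positive character at C2 while that bond stretched. The barrier was thought to come out a little above that of an unsubstituted ring. For the far end of the step, the forecaster expected the cis diene to cost a little against its trans isomer. The forecaster judged that the new sulfur-oxygen double bond and the diene conjugation would only partly repay the two broken bonds, so the step would be uphill in electronic energy.

Now for energies. Unless something else is named, an energy here is an electronic energy at ωB97M-V/def2-TZVP on geometries from B3LYP-D3(BJ)/def2-SVP in the gas phase, and a barrier is counted from the reactant at its lowest located minimum. The calculation finds a barrier in electronic energy above the reactant at its lowest located minimum at ωB97M-V/def2-TZVP//B3LYP-D3(BJ)/def2-SVP in the gas phase that comes to 34.7 kcal/mol. The blind forecast of 28.0 kcal/mol for the barrier in electronic energy above the reactant at its lowest located minimum at ωB97M-V/def2-TZVP//B3LYP-D3(BJ)/def2-SVP in the gas phase was 6.7 kcal/mol too low.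

Next, the other kinds of energy for this same saddle point, starting from that bare electronic number. Zero-point energy is the vibrational energy that a molecule keeps even in its lowest vibrational state. With it included, the step has a barrier in electronic energy with zero-point energy above the reactant at its lowest located minimum at ωB97M-V/def2-TZVP//B3LYP-D3(BJ)/def2-SVP in the gas phase that comes to 33.0 kcal/mol. Moving on to enthalpy, the step shows a barrier in enthalpy above the reactant at its lowest located minimum at ωB97M-V/def2-TZVP//B3LYP-D3(BJ)/def2-SVP in the gas phase that comes to 33.2 kcal/mol. Free energy comes next, and the step carries a barrier in free energy (harmonic, 1 atm) above the reactant at its lowest located minimum at ωB97M-V/def2-TZVP//B3LYP-D3(BJ)/def2-SVP in the gas phase that comes to 32.7 kcal/mol. Changing the treatment of the low modes, the calculation arrives at a barrier in free energy (low modes after Grimme, 1 atm) above the reactant at its lowest located minimum at ωB97M-V/def2-TZVP//B3LYP-D3(BJ)/def2-SVP in the gas phase that comes to 32.7 kcal/mol. Switching the standard state as well, the step has a barrier in free energy (low modes after Grimme, 1 M) above the reactant at its lowest located minimum at ωB97M-V/def2-TZVP//B3LYP-D3(BJ)/def2-SVP in the gas phase that comes to 32.7 kcal/mol.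

Now where the step leads. The path ends with a reaction energy in electronic energy between the minima at the two ends of the path at ωB97M-V/def2-TZVP//B3LYP-D3(BJ)/def2-SVP in the gas phase that comes to 4.5 kcal/mol. The geometry method has a reaction energy in electronic energy between the minima at the two ends of the path at B3LYP-D3(BJ)/def2-SVP in the gas phase that comes to 7.8 kcal/mol. The separated products show a reaction energy in electronic energy between the separate, relaxed molecules of the two sides at ωB97M-V/def2-TZVP//B3LYP-D3(BJ)/def2-SVP in the gas phase that comes to 10.5 kcal/mol. The blind forecast of 6.0 kcal/mol for the reaction energy in electronic energy between the separate, relaxed molecules of the two sides at ωB97M-V/def2-TZVP//B3LYP-D3(BJ)/def2-SVP in the gas phase was 4.5 kcal/mol too low.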